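`C[C:7]#[N+:1][S-:4].C/[N:3]=[CH:8]/CCC#N`

What does trading the hydrogen on C7 for a methyl group do to this ring closure? I write the methyl member down: `C[C:7]#[N+:1][S-:4].C/[N:3]=[CH:8]/CCC#N>>C[C:7]1=[N:1][S:4][C@@H:8](CCC#N)[N:3]1C`. Then the hydrogen member beside it: `[CH:7]#[N+:1][S-:4].C/[N:3]=[CH:8]/CCC#N>>C[N:3]1[CH:7]=[N:1][S:4][C@@H:8]1CCC#N`. Now I read the drawings. In the sulfur-bearing molecule, C7 is triple-bonded to N1, and N1 carries S4. The other molecule brings N3 and C8, joined by a double bond. Two bonds form: C7-N3 and S4-C8. The product holds a five-membered ring. That much is settled.

Where does the change sit? On C7 itself, an atom that gains a bond. Nothing else differs between the two pairs of molecules. I have three questions. How high is the barrier in each member? What happens at C7 at the transition state? And what happens at S4, the far end of the same molecule?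

I take the barrier now. Energies are given in electronic energy at ωB97M-V/def2-TZVP//B3LYP-D3(BJ)/def2-SVP in the gas phase and a barrier is counted from the separated molecules, unless something else is named. Going from the hydrogen member to the methyl member lowers the barrier in electronic energy above the separated molecules at ωB97M-V/def2-TZVP//B3LYP-D3(BJ)/def2-SVP in the gas phase by 2.1 kcal/mol, from 4.5 kcal/mol to 2.4 kcal/mol.

Next I go to the transition state of each member and look at the bonds one at a time. By bond order is meant the Wiberg bond order in the IAO basis, by charge the IAO charge, at B3LYP-D3(BJ)/def2-SVP. I start with its overall position: the transition state is early in both members. The change sits on C7. The bond to ask about is therefore C7-N3, and then S4-C8. How far has each come in the two members? The two members are about the same in the share of its change in bond order that C7-N3 has made, the share of its change in bond order that S4-C8 has made, the charge on N3 and the charge on C8, all at the transition state.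

I spend my attention on the atoms that remain. What does C7 carry at this point? The charge on C7 at the transition state of the hydrogen member, -0.01 e, is more negative than that at the transition state of the methyl member, 0.18 e. I move to the other end of the molecule, to S4. The charge on S4 at the transition state of the hydrogen member, -0.08 e, is more positive than that at the transition state of the methyl member, -0.11 e.

Where does each member end up once the ring is closed? The reaction energy in electronic energy between the separate, relaxed molecules of the two sides at ωB97M-V/def2-TZVP//B3LYP-D3(BJ)/def2-SVP in the gas phase for the hydrogen member, -51.1 kcal/mol, is lower than that for the methyl member, -46.8 kcal/mol.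

One last look at the two barriers, this time at the level of the geometries. The barrier in electronic energy above the separated molecules at B3LYP-D3(BJ)/def2-SVP in the gas phase for the hydrogen member, 0.9 kcal/mol, is higher than that for the methyl member, -2.0 kcal/mol.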